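`O[c:7]1[n:1]o[cH:5][cH:8]1`

A hydroxy group sits on C7 in `O[c:7]1[n:1]o[cH:5][cH:8]1>>O[C:7]1=[CH:8][CH:5]2O[N:1]12`; C5 and C8 each bear one hydrogen, and N1 bears none. The steps classed with this one are steps that start from one molecule, taken from two public data sets and computed anew; they share one pattern of bonds with it: a carbon-nitrogen bond forms, an aromatic carbon-carbon bond becomes a double bond, an aromatic carbon-carbon bond becomes a single bond, an aromatic carbon-nitrogen bond becomes a single bond, an aromatic carbon-oxygen bond becomes a single bond and an aromatic nitrogen-oxygen bond becomes a single bond. The class takes in which changing bonds share an atom and leaves out all else in a structure; in size the members go up to 10 non-hydrogen atoms.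

What is the molecule at the start? It is a neutral, aromatic five-membered ring that runs from C7 to N1, on to the ring oxygen, then to C5 and C8, and back to C7. N1 and C5 are each bonded to the ring oxygen, and no bond joins them.

Which bonds change? C5-N1 forms, between the two neighbours of the ring oxygen. C5-C8 drops to a single bond. C7-C8 rises to a double bond. C7-N1 drops to a single bond.

What is new in the product? It has two fused rings that share the new bond: a three-membered ring of C5, N1 and the oxygen, and a four-membered ring of C5, N1, C7 and C8. N1 now bears three single bonds, to C5, C7 and the oxygen. C5 is a saturated carbon with its hydrogen, and C7 bears the hydroxy group on the new double bond.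

Counted from the minimum at the reactant end of the path: electronic energies, gas phase, geometries from B3LYP-D3(BJ)/def2-SVP throughout. This step's barrier reads 94.4 kcal/mol at M06-2X/def2-TZVP and 93.1 kcal/mol at ωB97M-V/def2-TZVP, a move by -1.3 kcal/mol. The 33 steps of its class computed alike show -1.3 kcal/mol in the median for that change, eight of ten between -1.9 kcal/mol and -1.1 kcal/mol: this step lies inside that span. The barrier at ωB97M-V/def2-TZVP of a next step computed alike is estimated by its barrier at M06-2X/def2-TZVP with the class's median added, give or take 0.6 kcal/mol: the sum lay that near in eight of ten or more of the steps counted. Taken as it is, this step's barrier at M06-2X/def2-TZVP misses the one at ωB97M-V/def2-TZVP by 1.3 kcal/mol; the class's median added gives a sum of 93.1 kcal/mol, 0.0 kcal/mol away: within the allowance. This step is itself among the 33 steps counted.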